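The question: how high is the barrier of the step below, how long are its changing bonds at the transition state, and where on the path does that transition state sit?

The forecaster would see the drawn structures and the bonds that change, and it would see no number of the calculation. The step as drawn is `C[C:3](=[CH2:7])[CH2:6][S@:5](C)=[N:2]C(=O)c1cccnc1>>C[C:3]([CH2:7][N:2](C(=O)c1cccnc1)[S:5]C)=[CH2:6]`. The step drawn here, read from left to right, is a [2,3] rearrangement of an allyl sulfilimine to an N-allyl sulfenamide. In the reactant, S5 carries a methyl group, the methylene carbon C6 and a double bond to N2. N2 also carries a carbonyl group joined to a pyridine ring. C6 is joined to C3, which bears a methyl group and a double bond to the terminal methylene carbon C7. In the product, N2 has single bonds to the carbonyl carbon, to S5 and to C7, and S5 keeps its methyl group. C7-N2 forms and C6-S5 breaks in the same step, while C3-C6 rises to a double bond and C7-C3 drops to a single bond.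

The forecaster reasoned that the acyl group on nitrogen would withdraw density and leave a softer nucleophile, which should raise the barrier somewhat. The forecaster mistook C7 for the nucleophilic terminus, which in this rearrangement is N2, and thought that the methyl group on C3 would help C7 act in that role and slightly speed bond formation. The forecaster inferred a figure for the barrier from that balance. The forecaster expected C6-S5 to be stretched beyond its normal length at the transition state, since sulfur should release the carbon readily as electrons flow into the new alkene. The forecaster expected the forming C7-N2 to be somewhat shorter than the breaking bond, since the supposed nucleophilic terminus should approach closely while the pi system reorganizes. The forecaster reasoned that a carbon-nitrogen bond replacing a weak carbon-sulfur bond would make the step clearly downhill, and that this should keep the transition state from being late. The forecaster concluded that the cyclic reorganization would make the transition state central.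

Now the calculation, beginning with the energy. Unless the sentence names something else, read every energy as electronic energy at ωB97M-V/def2-TZVP on geometries from B3LYP-D3(BJ)/def2-SVP in the gas phase and every barrier as measured from the reactant at its lowest located minimum. The climb from the sulfilimine to the saddle point comes out as a barrier of 24.9 kcal/mol in electronic energy above the reactant at its lowest located minimum at ωB97M-V/def2-TZVP//B3LYP-D3(BJ)/def2-SVP in the gas phase. The blind forecast of 22.0 kcal/mol for the barrier in electronic energy above the reactant at its lowest located minimum at ωB97M-V/def2-TZVP//B3LYP-D3(BJ)/def2-SVP in the gas phase came out 2.9 kcal/mol too low. For the overall change, the calculation has a reaction energy of -15.5 kcal/mol in electronic energy between the reactant and the product, each at its lowest located minimum at ωB97M-V/def2-TZVP//B3LYP-D3(BJ)/def2-SVP in the gas phase.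

The geometry comes next, and the breaking bond opens it. This bond starts from C6-S5 at 1.87 Å at the reactant end of the path and stands, in the optimised saddle point, with C6-S5 at 2.55 Å at the transition state. The forecast of 2.35 Å for C6-S5 came out 0.20 Å too short. The new bond appears in the same structure with C7-N2 at 2.27 Å. Concerning that distance, the forecast of 2.15 Å for C7-N2 came out 0.12 Å too short, which counts as a hit. The path then closes this bond to C7-N2 at 1.47 Å at the product end of the path.

Lengths alone leave open how much of each bond has changed, and bond orders and charges address that. Charges are IAO charges and bond orders are Wiberg bond orders in the IAO basis, at B3LYP-D3(BJ)/def2-SVP. The saddle point carries a C7-N2 bond order of 0.29 at the transition state and a C6-S5 bond order of 0.31. Within the allyl frame, the computed structure has a C3-C6 bond order of 1.46 and a C7-C3 bond order of 1.46.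

The charges are best read atom by atom. Sulfur carries 0.87 e on S5 at the reactant end of the path against 0.52 e on S5 at the transition state. Nitrogen carries -0.70 e on N2 at the reactant end of the path against -0.56 e on N2 at the transition state. The methylene carbon leaving sulfur has -0.34 e on C6 at the reactant end of the path against -0.26 e on C6 at the transition state. The methylene carbon bound for nitrogen has -0.28 e on C7 at the reactant end of the path against -0.20 e on C7 at the transition state.

The remaining matter is how far each bond has come. C7-N2 stands at 29% of its change in bond order. C6-S5 stands at 64% of its change in bond order. At the transition state, C7-N2 is less advanced than C6-S5. Along the path C6-S5 changes before C7-N2. Across the whole path, the structure has a synchronicity of 0.63 at the transition state. On average the two forming and breaking bonds stand at 47% of their change in bond order at the transition state. As for the course of the step, the path runs in one stage. On the location of the saddle point along the path, the blind forecast that the transition state would be central holds: the saddle point is central.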